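`N[C:8](=O)[OH:3].N=[CH2:7]`

The four bonds to be made and broken, C8-C7, O3-H7, C7-H7 and C8-O3, carry the labels of their non-hydrogen atoms in the reaction `N[C:8](=O)[OH:3].N=[CH2:7]>>[H]/N=[CH:7]\[C:8](N)=O.[OH2:3]`. The class of this step gathers steps that start from two molecules, drawn from a public data set and recomputed alike, in each of which, as here, a carbon-carbon bond forms, a hydrogen-oxygen bond forms, a carbon-hydrogen bond breaks and a carbon-oxygen bond breaks. Membership goes by the changing bonds and by which of them share an atom, not by what else the molecules bear; the largest member has 10 non-hydrogen atoms. One partner, `N[C:8](=O)[OH:3]`, is carbamic acid: its carbon C8 bears an amino group, a doubly bonded oxygen and the hydroxyl oxygen O3, which holds one hydrogen. The other partner, `[CH2:7]=N`, is methanimine: its carbon C7 bears two hydrogens, one of them the named H7, and a double bond to a nitrogen that holds one hydrogen. Neither molecule contains a ring. On the acid, C8-O3 breaks, and O3 departs from C8 with its hydrogen. On the imine, C7-H7 breaks, and H7 passes from carbon to oxygen as O3-H7 forms. Between the two carbons, C8-C7 forms, and this is the one new bond that joins the two partners. At the saddle point, C8, C7, H7 and O3, in that order, make up the ring of four atoms, and each of its sides is a changing bond. The new bond gives the amide `[H]/N=[CH:7]\[C:8](N)=O`: C8 now bears C7 in place of O3, and C7 now bears a single hydrogen. O3, holding two hydrogens, is the water `O`. Both barriers are electronic energies in the gas phase, counted from the separated molecules, on geometries from B3LYP-D3(BJ)/def2-SVP. Between B3LYP/def2-SVP and B3LYP-D3(BJ)/def2-SVP this step's barrier moves by -4.2 kcal/mol: from 79.7 kcal/mol to 75.5 kcal/mol. Over 72 steps of the class, computed alike, that change has a median of -5.5 kcal/mol; its middle eight tenths run from -7.0 kcal/mol to -4.1 kcal/mol: this step lies inside that span. Take the barrier at B3LYP/def2-SVP of a next step computed alike and add the median of its class; the barrier at B3LYP-D3(BJ)/def2-SVP should lie within 1.5 kcal/mol of that: of the steps counted, eight of ten or more bear that out. Taken as it is, this step's barrier at B3LYP/def2-SVP misses the one at B3LYP-D3(BJ)/def2-SVP by 4.2 kcal/mol; with the median added the sum reads 74.2 kcal/mol and misses by 1.3 kcal/mol: within the allowance. The 72 steps counted include this step.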